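`CC(=O)/[CH:4]=[N+:1](/C)[O-:8].C[C:5]#[C:6]CC#N>>CC(=O)[C@@H:4]1[N:1](C)[O:8][C:5](C)=[C:6]1CC#N`

`CC/[CH:4]=[N+:1](/C)[O-:8].C[C:5]#[C:6]CC#N>>CC[C@H:4]1[N:1](C)[O:8][C:5](C)=[C:6]1CC#N`

Each of the two reactions drawn here, read from left to right, is a 1,3-dipolar cycloaddition of a nitrone to an alkyne.

What stays the same in both reactions is the alkyne and the core of the nitrone. The alkyne has a triple bond between C5 and C6, with a methyl group on C5 and a cyanomethyl group on C6. The nitrone has a double bond C4-N1, and N1 carries a methyl group and O8; N1 bears the formal positive charge and O8 the formal negative charge. In the acetyl member and the ethyl member alike, C4-C6 forms and O8-C5 forms, closing a five-membered ring of C4, N1, O8, C5 and C6. As drawn, no bond breaks. C4-N1 drops to a single bond, and C6-C5 is drawn as a double bond in the product, in place of the triple bond. The one group that is changed sits on C4, an atom that gains a bond: the acetyl member has an acetyl group there, its carbonyl carbon bonded to C4, and the ethyl member has an ethyl group. Each product is a neutral ring in which N1 and C5 each bear a methyl group, C6 bears the cyanomethyl group and C4 bears the acetyl or ethyl group.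

Both members' barriers are counted from the separated molecules; two barriers that lie 1.0 kcal/mol or less apart count as too close to call; the energies at both levels rest on the geometries optimised at B3LYP-D3(BJ)/def2-SVP; the barriers are told in electronic energy, in the gas phase.

For the acetyl member the barrier at M06-2X/def2-TZVP is 11.0 kcal/mol, for the ethyl member it is 14.5 kcal/mol, a gap of 3.5 kcal/mol with the acetyl member as the lower.

The acetyl member comes to a barrier of 9.2 kcal/mol at ωB97M-V/def2-TZVP, the ethyl member to one of 12.6 kcal/mol, a gap of 3.4 kcal/mol with the acetyl member as the lower.

Set against M06-2X/def2-TZVP, ωB97M-V/def2-TZVP moves the acetyl member's barrier by -1.8 kcal/mol and the ethyl member's by -1.9 kcal/mol; with its sign, as the ethyl member's barrier less the acetyl member's, the gap reads +3.5 kcal/mol and then +3.4 kcal/mol: a move of 0.1 kcal/mol.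

Over 292 counted pairs, made of 296 reactions of this class, a single barrier moves by a median of 1.2 kcal/mol, the gap of a pair by a median of 0.2 kcal/mol, signs left aside; eight of ten gaps keep within 0.3 kcal/mol; the order that is called at M06-2X/def2-TZVP, in 196 pairs, stands at ωB97M-V/def2-TZVP in 182, is turned round in none and is too close to call in 14; this pair is one of those counted.

Where a further pair of the class comes in, carry the gap over from M06-2X/def2-TZVP to ωB97M-V/def2-TZVP unchanged and allow 0.3 kcal/mol, which covers eight cases of ten; against a gap's 0.2 kcal/mol, a barrier's own median move is 1.2 kcal/mol: twice as much or more; none of these numbers says how accurate either level is.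

With 0.1 kcal/mol, the move of this pair's gap lies within the 0.3 kcal/mol that eight of ten keep; the acetyl member has the lower barrier at M06-2X/def2-TZVP and at ωB97M-V/def2-TZVP alike: the order holds.

How often such an estimate holds was counted on some computed cases of the class; for further cases it may hold less often.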